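Three bonds have to change in `Fc1cc(F)cc(N2[CH2:8][CH:9]=[CH:5][CH2:4]2)c1>>Fc1cc(F)cc(-n2[cH:8][cH:9][cH:5][cH:4]2)c1.[H][H]`: H8-C8 breaks, C4-H4 breaks and H8-H4 forms. Both hydrogens that leave are bonded to ring carbons next to the nitrogen, C8 and C4, and the nitrogen carries the difluorophenyl group. The ring has five members as drawn: the nitrogen, C8, C9, C5 and C4. On the right of the arrow C9-C5 drops to a single bond, while C8-C9 and C5-C4 rise to double bonds. The step drawn here, read from left to right, is a loss of dihydrogen from a five-membered ring (a 1,4-elimination across the ring).

The saddle point of this step and the minima on both sides were optimised at B3LYP-D3(BJ)/def2-SVP, and every other level is a single point on those geometries. How high does the saddle point lie above the reactant, and how far does that number differ from one level to another? Here the level is B3LYP-D3(BJ)/def2-SVP in the gas phase, energies are told in electronic energy and a barrier is measured from the reactant at its lowest located minimum, save where something else is named.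

Which way does each other level shift the barrier, and by how much? The first to ask about shares its basis set with the level of the geometries. With B3LYP-D3(BJ)/def2-SVP as the reference, B3LYP/def2-SVP//B3LYP-D3(BJ)/def2-SVP gives a barrier, counted from the reactant at its lowest located minimum, that is 1.7 kcal/mol higher, in electronic energy in the gas phase.

What of M06-2X/def2-TZVP? With B3LYP-D3(BJ)/def2-SVP as the reference, M06-2X/def2-TZVP//B3LYP-D3(BJ)/def2-SVP gives a barrier, counted from the reactant at its lowest located minimum, that is 2.9 kcal/mol higher, in electronic energy in the gas phase.

And PBE0-D3(BJ)/def2-TZVP, with another functional again? With B3LYP-D3(BJ)/def2-SVP as the reference, PBE0-D3(BJ)/def2-TZVP//B3LYP-D3(BJ)/def2-SVP moves the barrier, counted from the reactant at its lowest located minimum, by no more than 1.0 kcal/mol, in electronic energy in the gas phase: the two values count as about the same.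

Two levels remain, and they differ from each other in basis set alone. With B3LYP-D3(BJ)/def2-SVP as the reference, ωB97X-D/6-311+G(d,p)//B3LYP-D3(BJ)/def2-SVP gives a barrier, counted from the reactant at its lowest located minimum, that is 3.5 kcal/mol higher, in electronic energy in the gas phase. Its partner on the other basis set comes next. With B3LYP-D3(BJ)/def2-SVP as the reference, ωB97X-D/def2-TZVP//B3LYP-D3(BJ)/def2-SVP gives a barrier, counted from the reactant at its lowest located minimum, that is 3.4 kcal/mol higher, in electronic energy in the gas phase.

Now the barriers themselves, in that same order of levels, with the reference at the head. Keeping the structures of the saddle point and of the minima on both sides as B3LYP-D3(BJ)/def2-SVP gave them, the barrier in electronic energy above the reactant at its lowest located minimum in the gas phase is 55.8 kcal/mol at B3LYP-D3(BJ)/def2-SVP, 57.5 kcal/mol at B3LYP/def2-SVP, 58.7 kcal/mol at M06-2X/def2-TZVP, 54.8 kcal/mol at PBE0-D3(BJ)/def2-TZVP, 59.3 kcal/mol at ωB97X-D/6-311+G(d,p) and 59.2 kcal/mol at ωB97X-D/def2-TZVP.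

How do the two sides of the step stand to each other? The level of the geometries assigns them a reaction energy of 12.8 kcal/mol between the separate, relaxed molecules of the two sides, in electronic energy at B3LYP-D3(BJ)/def2-SVP in the gas phase. For the same two sides the calculation also has a reaction energy of 11.1 kcal/mol between the separate, relaxed molecules of the two sides, in electronic energy at B3LYP/def2-SVP//B3LYP-D3(BJ)/def2-SVP in the gas phase, and beside it a reaction energy of 11.7 kcal/mol between the separate, relaxed molecules of the two sides, in electronic energy at M06-2X/def2-TZVP//B3LYP-D3(BJ)/def2-SVP in the gas phase. Then come a reaction energy of 14.5 kcal/mol between the separate, relaxed molecules of the two sides, in electronic energy at PBE0-D3(BJ)/def2-TZVP//B3LYP-D3(BJ)/def2-SVP in the gas phase and a reaction energy of 15.3 kcal/mol between the separate, relaxed molecules of the two sides, in electronic energy at ωB97X-D/6-311+G(d,p)//B3LYP-D3(BJ)/def2-SVP in the gas phase. The series ends with a reaction energy of 14.2 kcal/mol between the separate, relaxed molecules of the two sides, in electronic energy at ωB97X-D/def2-TZVP//B3LYP-D3(BJ)/def2-SVP in the gas phase.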